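The bonds to be made and broken are named by the labels of `[H]/[N:3]=[N:7]/[C:1](=C)[C:9](=C)O>>[H]/[N:3]=[N+:7](/[C-:1]=C)[C:9](=C)O`: C9-N7 forms and C9-C1 breaks. In this step, as in every member of its class, a carbon-nitrogen bond forms and a carbon-carbon bond breaks; the members are steps that start from one molecule, all from two public data sets and recomputed here. Of a structure only the changing bonds, and which of them have an atom in common, decide on membership; 10 non-hydrogen atoms is the largest member's size.

What is the reactant? It is one open-chain molecule, with no ring and no formal charge. C1 and C9 are joined by a single bond, and each carries a methylene end through a carbon-carbon double bond. The four carbons form a diene chain, with C1 and C9 as its inner atoms. C9 also bears a hydroxyl group. C1 also bears N7, which is joined by a double bond to N3, and N3 carries a hydrogen.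

Which atoms take part in the change? C9 is bonded to C1 in the reactant and to N7 in the product. At the saddle point C1, N7 and C9 form a ring of three atoms, and N3 lies outside it.

What is new in the product? The new bond is C9-N7. N7 now has three neighbours, N3, C1 and C9, and bears a formal positive charge. C1 now has two neighbours, N7 and its methylene end, and bears a formal negative charge. The chain of four carbons is gone: its two halves are linked through N7.

In this class one molecule passes through the saddle point; its barriers here are measured from the minimum at the reactant end of the path, at B3LYP-D3(BJ)/def2-SVP, on that level's own geometries and harmonic frequencies, the gas ideal at 1 atm, 298.15 K. Zero-point energy, thermal enthalpy and entropy all change on the way up; the first two changes, and minus the temperature times the third, make the electronic barrier a free energy of activation. A correction of -2.7 kcal/mol leads from this step's barrier of 77.2 kcal/mol in electronic energy to 74.5 kcal/mol in free energy. Counted over 250 of the class's steps, the correction has a median of -2.0 kcal/mol; the middle four fifths reach from -3.3 kcal/mol to -1.3 kcal/mol; the step told here lies inside that range. On a further step of the class take 2.0 kcal/mol off the electronic barrier and keep a margin of 1.3 kcal/mol: that held in at least four of five counted steps. Here: 75.2 kcal/mol with the median correction, 74.5 kcal/mol by the calculation: 0.7 kcal/mol apart, inside the margin. This step's electronic barrier is better taken from ωB97M-V/def2-TZVP, which on the same geometries gives 84.6 kcal/mol.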